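The structures as drawn, `C(CC)(/C=C/C(C)(C)C/C=C(\C)CC[CH:5]=[O:2])=O.Cc1cc(c(N2[C:1]N3CCCC3=N2)c(C)c1)C.CO>>[c:1]1(n2CCCc2n[n+]1-c1c(cc(cc1C)C)C)[C@@H:5](CC/C(C)=C/CC(C)(C)/C=C/C(=O)CC)[O-:2].CO`, place a hydrogen, the oxygen O2 and a methylene group of the open chain on C5, the carbonyl carbon of the substrate. C1 is the ring carbon of the mesityltriazolylidene that lies between two nitrogens, and one of these nitrogens bears the mesityl group. The second nitrogen also belongs to a fused five-membered ring. The drawing shows an addition of an N-heterocyclic carbene to an aldehyde, with methanol beside the oxygen. The new bond is C5-C1, and C5-O2 becomes a single bond. The product shows O2 as a negatively charged oxygen, with the positive charge drawn on the nitrogen that bears the mesityl group. The methanol is drawn unchanged on both sides.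

How close do C5 and C1 come at the transition state, and what separates them in the product? The optimised structures have C5-C1 of length 2.12 Å at the saddle and C5-C1 at 1.52 Å at the path's end. What of the bonding at the transition state itself? For C5-C1 and C5-O2, the Wiberg bond orders are those of GFN2-xTB. The calculation finds a C5-C1 bond order of 0.36 at the saddle beside a C5-O2 bond order of 1.58.

How large is the barrier, and where does the step finish? For the energies, numbers mean gas-phase electronic energy, counted from the minimum at the start of the path; at the start of the path the molecules lie together as a single complex. Behind energies and coordinates stands a neural network potential named OrbMol v2. The potential aims to copy ωB97M-V with def2-TZVPD. A small network taught on similar steps at the potential's target DFT level corrected the electronic energies. For this addition the calculation yields a barrier of 3.8 kcal/mol. The step comes out with a -11.4 kcal/mol reaction energy between the minima at either end, with the products together as one complex. One conformer and arrangement of the partners was followed, and a lower one may exist. Not drawn is a hydrogen bond at all three points, from a hydroxyl hydrogen of the methanol to O2.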